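I read a scheme atom by atom, and this one is no exception. Start at the reactant end of the path, with every bond still as drawn on the left of this reaction: `COC[N+:1]([B-:7](F)(F)[CH2:6][CH:2]=[CH2:4])=[CH2:9]>>COC[N:1]([B:7](F)F)[CH2:9][CH2:4][CH:2]=[CH2:6]`. The step drawn here, read from left to right, is a transfer of the allyl group from boron to the imine carbon within the adduct of an allylborane with an imine, over a ring of six, giving an aminoborane.

Take the left side. N1 carries the methoxymethyl group, a double bond to the methylene carbon C9 and a single bond to B7, and it bears a formal plus charge. B7 bears the formal minus charge and holds two fluorines and the allyl chain, which is tied on through C6. From C6 the chain runs to C2, and C2-C4 is its double bond.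

Now the right side. Both formal charges are gone. B7 still holds its two fluorines and N1, and C6 has left it. N1 still carries the methoxymethyl group and now holds the chain through C9. C9 is joined to C4, C4 to C2, and C2-C6 is the double bond. So the allyl chain has changed ends: the carbon that held boron is now the methylene end of the double bond, and the carbon at the other end sits on the old imine carbon.

Comparing the two sides, C4-C9 is the new bond and C6-B7 breaks. C2-C6 rises to a double bond, C4-C2 drops to a single bond, and N1-C9 drops to a single bond. Walk from N1 through C9, C4, C2, C6 and B7 and back to N1: at the transition state these six atoms form a ring, a boat.

For the path itself, here the level is B3LYP-D3(BJ)/def2-SVP in the gas phase, energies are told in electronic energy and a barrier is measured from the minimum at the reactant end of the path, save where something else is named. By bond order is meant the Wiberg bond order in the IAO basis. Two pairs of atoms carry the story, C4 with C9 and C6 with B7: 2% of the way along the stretch of the path in which the bonds change, the electronic energy at B3LYP-D3(BJ)/def2-SVP in the gas phase lies 2.8 kcal/mol above the minimum at the reactant end of the path; C4-C9 measures 2.82 Å (bond order 0.06), C6-B7 measures 1.67 Å (0.82).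

Where does the transition state lie? The transition state lies at 45% of the stretch of the path in which the bonds change. How high is that saddle point? The calculation gives a 9.4 kcal/mol barrier in electronic energy above the minimum at the reactant end of the path at B3LYP-D3(BJ)/def2-SVP in the gas phase. Right beside it stands a 13.4 kcal/mol barrier in electronic energy above the minimum at the reactant end of the path at ωB97M-V/def2-TZVP//B3LYP-D3(BJ)/def2-SVP in the gas phase.

How far have the two bonds moved at that point? At the transition state the two forming and breaking bonds stand, on average, at 39% of their change in bond order; under 40% counts as early and over 60% as late, so it is early; the per cent of the stretch measures something else, the place on the way.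

Do C4-C9 and C6-B7 change together or one after the other? Along the path C4-C9 and C6-B7 change together. Bond by bond, C4-C9 reaches half of its change at 50% of the stretch of the path in which the bonds change, and C6-B7 reaches half of its change at 54% of that stretch. The path has a single stage.

Look again at C4-C9 and C6-B7: 49% of the way along the stretch of the path in which the bonds change, the electronic energy at B3LYP-D3(BJ)/def2-SVP in the gas phase lies 9.1 kcal/mol above the minimum at the reactant end of the path; C4-C9 measures 2.09 Å (bond order 0.48), C6-B7 measures 1.91 Å (0.51). The point at 49% of that stretch is not the path's end: its energy stands 37.1 kcal/mol above the minimum at the product end of the path. For the step as a whole the calculation finds a reaction energy that comes to -28.0 kcal/mol in electronic energy between the minima at the two ends of the path at B3LYP-D3(BJ)/def2-SVP in the gas phase.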